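The step as drawn is `Fc1ccccc1[CH2:7][OH:1].CC(C)[CH:8]=[O:6]>>Fc1ccccc1[CH:7]=[O:1].CC(C)[CH2:8][OH:6]`. The groups at the reacting atoms can be read straight from this line. On the left stands the primary benzylic alcohol `[OH:1][CH2:7]c1ccccc1F`. Its carbon C7 carries the oxygen O1, two hydrogens, of which H7 is one, and a benzene ring, and O1 carries H1. The ring bears a fluorine on the carbon next to the one joined to C7, in the ortho position, so the fluorine stands on neither reacting atom and on no atom directly bonded to one. Its partner is the aldehyde `CC(C)[CH:8]=[O:6]`. There C8 is double-bonded to O6 and carries one hydrogen and an isopropyl group, whose branching carbon is joined directly to C8 and bears two methyl groups.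

As drawn, from left to right, this step is an uncatalysed transfer of two hydrogens from an alcohol to a carbonyl group.

On the right of the arrow stand the aldehyde `[O:1]=[CH:7]c1ccccc1F` and the primary alcohol `CC(C)[CH2:8][OH:6]`. The bond changes say where each hydrogen goes. H7-C7 breaks and H7-C8 forms, so H7 passes from carbon to carbon. O1-H1 breaks and H1-O6 forms, so H1 passes from oxygen to oxygen. Two bonds thus break and two form, all four of them bonds to hydrogen. The two carbon-oxygen bonds answer to this: C7-O1 rises to a double bond, and C8-O6 drops to a single bond. Six atoms carry all of these changes, namely C7, O1 and H7 with H1 from the alcohol, and C8 and O6 from the aldehyde. The remaining hydrogen on C7 stays in place and becomes the aldehyde hydrogen of the product. The hydrogen on C8 stays as well, and C8 ends as a methylene carbon bearing the isopropyl group and the new hydroxyl group. The bonds to the fluorine, the benzene ring and the isopropyl group are the same on both sides of the arrow. Each side holds one alcohol and one aldehyde, and the drawing names no third molecule. A path was followed from the saddle point down to both ends of the step.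

A bond's progress is the share made of its change in Wiberg bond order from end to end of the path; the energies, electronic, in the gas phase, at B3LYP-D3(BJ)/def2-SVP, count from the complex of the two partners. The step has a barrier of 27.7 kcal/mol and a reaction energy of +0.5 kcal/mol. At the saddle point H7-C8 measures 1.35 Å (bond order 0.46), H1-O6 measures 1.20 Å (bond order 0.42), H7-C7 measures 1.35 Å (bond order 0.46) and O1-H1 measures 1.18 Å (bond order 0.45). 48%: so far, on the mean, the four forming and breaking bonds have come at the saddle point; over 40 steps of the class, computed alike, the median is 51%, and the middle eight tenths run from 47% to 54%: this step lies at the lower edge of that span, within a point of its end. Of these steps the half with a reaction energy of +5.8 kcal/mol or under has its saddle points at a median of 50%, the other half at 53%: in this class the bonds have come less far at the saddle points of the less uphill steps; this step is of the less uphill half. Beside two other classes computed alike, from the most downhill on, each with its median reaction energy and the median of how far the bonds have come at its saddle points: 449 steps of the kind a 1,3-dipolar cycloaddition of a sulfine (a thiocarbonyl oxide) to an alkene: -32.0 kcal/mol, 37%; 2,118 steps of the kind a Claisen-type [3,3]-sigmatropic rearrangement of an allyl vinyl or allyl aryl ether, sulfide or amine: -16.3 kcal/mol, 44%; this step's own class, 40 steps: +5.8 kcal/mol, 51%. Eight of ten or more of the steps of this step's class keep within 4 points of its median; allow for as much on a next step of the class; less far the less uphill that next step is. At the more reliable ωB97M-V/def2-TZVP the median reaction energy for the 1,3-dipolar cycloaddition of a sulfine to an alkene would be about -28 kcal/mol in place of -32.0 kcal/mol.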